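In `c1coc([C:6]2=[CH:8][CH2:4][C:5](=[O:9])[CH2:3]2)n1>>[O+:9]#[C-:5].c1coc([C:6]([CH:8]=[CH2:4])=[CH2:3])n1`, C4-C5 and C3-C5 break, and no bond forms between atoms that were unconnected in the reactant. Both breaking bonds end at C5, the carbonyl carbon of the five-membered ring of `[O:9]=[C:5]1[CH2:4][CH:8]=[C:6](c2ncco2)[CH2:3]1`. Going round that ring, C5 is joined to the methylene carbon C4, C4 to C8, C8 to C6, C6 to the methylene carbon C3, and C3 back to C5. C6 and C8 share the only double bond of the ring, and C6 also carries an oxazole ring, attached through the carbon that lies between its oxygen and its nitrogen. Cutting both bonds at C5 releases C5 and O9 as a separate diatomic molecule, `[C-:5]#[O+:9]`, carbon monoxide, drawn with a negative formal charge on C5 and a positive one on O9. C5-O9 rises to a triple bond as drawn.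

The four ring carbons left behind form an open chain running C3, C6, C8, C4, and the bonding within it has to be redrawn. C8-C6 drops to a single bond, whereas C6-C3 and C4-C8 each rise to a double bond. C3 and C4 thereby become the two methylene ends of the diene `[CH2:4]=[CH:8][C:6](=[CH2:3])c1ncco1`. The oxazole ring stays on C6 and is drawn alike on both sides of the arrow. No hydrogen changes its carbon, and one molecule gives two. How high, then, is the saddle point on the path from this ring to these two molecules?

Energies are electronic, at B3LYP-D3(BJ)/def2-SVP; the barrier is counted from the minimum at the reactant end of the path; each number in a solvent rests on single points at the gas-phase geometries and is set against the gas phase; 0.5 kcal/mol or less counts as about the same. The calculation finds a barrier of 53.2 kcal/mol in the gas phase for this loss of carbon monoxide. For acetonitrile, the conductor-like model raises the barrier by 2.3 kcal/mol; SMD raises it by 4.1 kcal/mol. For toluene, the conductor-like model raises the barrier by 1.3 kcal/mol; SMD raises it by 3.2 kcal/mol. Acetonitrile leaves the barrier 1.0 kcal/mol above where toluene leaves it, both in the conductor-like model. By charge is meant the IAO charge. The labelled atoms are C3, C4, C5, C6 and C8 of the ring as drawn, with O9 of its carbonyl group; at them C4-C5 and C3-C5 break, C4-C8 and C6-C3 rise to double bonds, C8-C6 drops to a single bond and C5-O9 rises to a triple bond. The labelled atoms bear 0.37 e less charge, whatever its sign, at the transition state than at the reactant end of the path. Of every 100 steps computed alike whose labelled atoms bear over 0.10 e less charge, signs aside, at the transition state, acetonitrile in the conductor-like model lowers the barrier in 31, leaves it about the same in 36 and raises it in 33: this step is one of the 33 with the higher barrier; in SMD acetonitrile raises this step's barrier.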